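`O=[C:3]1[C@H:2]2[CH:8]=[CH:9][C@@H:5]([O:6]1)[CH:10]=[CH:4]2`

C2-C3 and C5-O6 are the two bonds that have to break in `O=[C:3]1[C@H:2]2[CH:8]=[CH:9][C@@H:5]([O:6]1)[CH:10]=[CH:4]2>>O=[C:3]=[O:6].[cH:2]1[cH:8][cH:9][cH:5][cH:10][cH:4]1`, and no bond between atoms that were apart has to form. The step drawn here, read from left to right, is a retro-Diels-Alder loss of carbon dioxide from the bicyclic adduct of a 2-pyrone and an alkyne. The left side is one molecule, `O=[C:3]1[O:6][C@H:5]2[CH:10]=[CH:4][C@@H:2]1[CH:8]=[CH:9]2`, a bicycle whose bridgehead carbons C2 and C5 are joined by three two-atom bridges: C8 and C9 with a double bond between them, C4 and C10 with another, and the cyclic ester link of C3 and O6. C2 and C5 each carry one hydrogen and no other substituent, and C3 carries the carbonyl oxygen. The right side is two molecules. C3 and O6 leave as carbon dioxide, `O=[C:3]=[O:6]`, in which O6-C3 rises to a double bond. The six remaining carbons, C2, C8, C9, C5, C10 and C4, make up benzene, `[cH:2]1[cH:8][cH:9][cH:5][cH:10][cH:4]1`, where C2-C8, C2-C4, C9-C5 and C5-C10 gain double-bond character. A reaction energy is the difference between the separate, relaxed molecules of the two sides; only the level of the energy changes: the geometries are those of B3LYP-D3(BJ)/def2-SVP; all energies are electronic energies in the gas phase. This step's reaction energy reads -50.0 kcal/mol at B3LYP-D3(BJ)/def2-SVP and -54.6 kcal/mol at B3LYP-D3(BJ)/def2-TZVP: a shift of -4.6 kcal/mol. Among the 367 steps counted for this class, the shift has its median at -5.2 kcal/mol; -6.1 kcal/mol to -4.8 kcal/mol holds eight of ten; this step is among those counted and lies over that span. For a further step of this class, its reaction energy at B3LYP-D3(BJ)/def2-SVP less 5.2 kcal/mol stands for the one at B3LYP-D3(BJ)/def2-TZVP, give or take 0.9 kcal/mol, that span's farthest reach from its median; it is the shift's spread that the margin measures: how near either level comes to the true value is another matter. This step by the rule: -50.0 kcal/mol less 5.2 kcal/mol comes to -55.2 kcal/mol, where B3LYP-D3(BJ)/def2-TZVP gives -54.6 kcal/mol; the difference, 0.6 kcal/mol, is inside the margin; a step beyond the span's end nearer the median can still lie inside the margin, which is the span's longer side. B3LYP-D3(BJ)/def2-TZVP puts this step's reaction energy too low: on the same geometries ωB97M-V/def2-TZVP gives -45.4 kcal/mol.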